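`c1cncc(/[CH:1]=[CH:6]/[CH2:5][O:9][CH:2]=[CH2:7])c1`

I start with the bonds. C7-C1 forms. O9-C5 breaks. That is one new bond and one lost bond, and everything else is a change of bond order around them.

I write the reactant down as `c1cncc(/[CH:1]=[CH:6]/[CH2:5][O:9][CH:2]=[CH2:7])c1`. O9 sits between the methylene C5 and the vinyl carbon C2. C2 is doubly bonded to C7, the terminal methylene. On the other side C5 is tied to C6, and C6 is doubly bonded to C1, which carries the pyridine ring. I count the chain: C1, C6, C5, O9, C2, C7. Its two ends are C1 and C7, the very atoms that have to meet.

Now the product, `c1cncc([C@H:1]([CH2:7][CH:2]=[O:9])[CH:6]=[CH2:5])c1`. C2-O9 rises to a double bond, and an aldehyde stands there. C5-C6 rises to a double bond, which gives a new vinyl group. C7-C2 drops to a single bond. C6-C1 drops to a single bond. C1 ends with four different neighbours and is a stereocentre. The pyridine ring keeps all its bonds as drawn.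

What does the saddle point look like? The reacting atoms form a ring of six atoms there, and its shape is a boat. The geometries, the saddle point's and those of the minima on both sides, were optimised at B3LYP-D3(BJ)/def2-SVP in the gas phase. Every other level is a single point on those geometries.

I need a convention next: unless something else is named, an energy here is an electronic energy at B3LYP-D3(BJ)/def2-SVP in the gas phase, and a barrier is counted from the reactant at its lowest located minimum.

My questions are plain. How high is the barrier at the geometry's own level? Which way does each other level shift it, and by how much? I commit to an order by name, and I take the shifts ahead of the barriers themselves.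

I begin by keeping the name of the hybrid and swapping the rest: in electronic energy in the gas phase, the change from B3LYP-D3(BJ)/def2-SVP to B3LYP/6-31G(d)//B3LYP-D3(BJ)/def2-SVP raises the barrier, counted from the reactant at its lowest located minimum, by 1.9 kcal/mol (this shift includes the effect of dropping the dispersion correction).

Next I put the correction term back on that basis set, and in electronic energy in the gas phase, the change from B3LYP-D3(BJ)/def2-SVP to B3LYP-D3(BJ)/6-31G(d)//B3LYP-D3(BJ)/def2-SVP lowers the barrier, counted from the reactant at its lowest located minimum, by 2.0 kcal/mol.

Then comes a different hybrid with a triple-zeta basis set, where in electronic energy in the gas phase, the change from B3LYP-D3(BJ)/def2-SVP to PBE0-D3(BJ)/def2-TZVP//B3LYP-D3(BJ)/def2-SVP raises the barrier, counted from the reactant at its lowest located minimum, by 2.0 kcal/mol.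

The fourth single point closes the list of shifts: in electronic energy in the gas phase, the change from B3LYP-D3(BJ)/def2-SVP to ωB97X-D/6-311+G(d,p)//B3LYP-D3(BJ)/def2-SVP raises the barrier, counted from the reactant at its lowest located minimum, by 4.7 kcal/mol.

Now the barriers, in that order, for this one saddle point: on the geometries optimised at B3LYP-D3(BJ)/def2-SVP, the saddle point's and those of the minima on both sides, the barrier in electronic energy above the reactant at its lowest located minimum in the gas phase comes to 31.6 kcal/mol at B3LYP-D3(BJ)/def2-SVP, 33.5 kcal/mol at B3LYP/6-31G(d), 29.6 kcal/mol at B3LYP-D3(BJ)/6-31G(d), 33.6 kcal/mol at PBE0-D3(BJ)/def2-TZVP and 36.3 kcal/mol at ωB97X-D/6-311+G(d,p).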